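Look at the ring with me before anything moves. The reactant `C[C:3]1=[N:8][O:7][C:4](C)([CH3:9])[NH:5]1` is a five-membered ring. C4 is a saturated carbon that carries two methyl groups, one of them C9, and its ring neighbours are O7 and N5. N5 bears a hydrogen and links C4 to C3. C3 carries one methyl group of its own and is drawn with a double bond to N8, and N8 is joined to O7, which closes the ring.

What has to happen? The methyl carbon C9 changes places. C4-C9 breaks, and C9-C3 forms. In the product `C[C:3]1([CH3:9])[N-:8][O:7][C:4](C)=[NH+:5]1` the carbon C3 holds two methyl groups, N8 is drawn with a negative charge and now only a single bond to C3, and N5 is drawn with a positive charge and a double bond to C4.

What would you say from the drawings alone? The forecaster reasoned that the migrating methyl group cannot lean on any extended pi system and would have to come almost free, bridging C4 and C3 by long partial bonds. It thought that alkyl shifts of this kind are costly in themselves, and it expected the separation of charge in the product to push the barrier up further. The forecaster judged that the product should lie above the reactant, so it expected a late transition state. It argued that C4 would have to release the methyl group before C3 could take it, so C4-C9 should change before C9-C3. The forecaster pictured release and capture as one coupled motion, and it expected one stage with no hidden intermediate.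

Now we walk the path, and two conventions come along. On the energies, barriers are counted from the minimum at the reactant end of the path; unless something else is named they are given in electronic energy, in the gas phase, at B3LYP-D3(BJ)/def2-SVP. On the bonds, by bond order is meant the Wiberg bond order in the IAO basis.

Where does the methyl carbon stand on the way up? Keep your eye on both of its contacts: 23% into the stretch of the path in which the bonds change, the electronic energy at B3LYP-D3(BJ)/def2-SVP in the gas phase stands at 55.6 kcal/mol above the minimum at the reactant end of the path; C9-C3 is 2.58 Å long (bond order 0.02), C4-C9 is 2.12 Å long (0.77).

How high is the top? At the summit the calculation finds a barrier in electronic energy above the minimum at the reactant end of the path at B3LYP-D3(BJ)/def2-SVP in the gas phase that comes to 83.6 kcal/mol. A single-point energy on the same geometries yields a barrier in electronic energy above the minimum at the reactant end of the path at ωB97M-V/def2-TZVP//B3LYP-D3(BJ)/def2-SVP in the gas phase that comes to 87.2 kcal/mol. As to the height, the blind forecast of 62.0 kcal/mol for the barrier in electronic energy above the minimum at the reactant end of the path at B3LYP-D3(BJ)/def2-SVP in the gas phase lies 21.6 kcal/mol under the calculated value.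

And where on the path is that summit? The transition state comes at 61% of the stretch of the path in which the bonds change. On its character, the blind forecast that the transition state would be late does not hold: judged by how far the bond changes have come, the transition state is central.

Next, step past the top and look again at the two contacts of C9: 74% into the stretch of the path in which the bonds change, the electronic energy at B3LYP-D3(BJ)/def2-SVP in the gas phase stands at 79.1 kcal/mol above the minimum at the reactant end of the path; C9-C3 is 2.09 Å long (bond order 0.62), C4-C9 is 2.58 Å long (0.10).

Which of the two bonds moves when? For the old bond, C4-C9 reaches half of its change at 50% of the stretch of the path in which the bonds change. For the new bond, C9-C3 reaches half of its change at 66% of that stretch. Regarding the sequence, the blind forecast that C4-C9 would change before C9-C3 along the path has the numbers leaning in its favour: they put C4-C9 ahead, though not by enough on every measure for a firm call.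

One question is left: does the path pause anywhere between the two ends? The forecast that the path would run in one stage holds: along the path the bonds change in one stage.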